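The forecaster reasoned from this drawing alone: `O=c1o[cH:2][cH:1][cH:9][c:8]1C(F)(F)F.FC(F)[C:4]#[CH:5]>>O=C1O[C@H:2]2[CH:1]=[CH:9][C@:8]1(C(F)(F)F)[C:4](C(F)F)=[CH:5]2`. As drawn, from left to right, this step is a Diels-Alder reaction of a 2-pyrone with an alkyne. Partner A is `O=c1o[cH:2][cH:1][cH:9][c:8]1C(F)(F)F`, which bears C1, C2, C8 and C9, and partner B is `[CH:5]#[C:4]C(F)F`, which bears C4 and C5.

Let us read the drawing together at the board. The ring of partner A is six-membered: the carbonyl carbon, the ring oxygen, C2, C1, C9 and C8, in that order around it. C2 is bonded to the ring oxygen. C8 carries the trifluoromethyl group and stands next to the carbonyl carbon. In partner B, C4 carries the difluoromethyl group and C5 is the terminal alkyne carbon. Two bonds form, C8-C4 and C2-C5. In the product, C1-C2 drops to a single bond, C8-C9 drops to a single bond and C9-C1 rises to a double bond. C4-C5, a triple bond in partner B, is a double bond in the product. The carbonyl carbon and the ring oxygen now bridge C8 and C2, and C8 is bonded to four carbons.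

The forecaster judged the ring a poor diene, with the ester group built into it. It reasoned that the trifluoromethyl group on C8 would pull further electron density out of that diene. It argued that the difluoromethyl group would leave the alkyne electron-poor as well, so that neither partner could donate well to the other. The forecaster thought alkynes sluggish partners in any case. It expected the lost translational and rotational freedom on the way from the complex to an ordered transition state to add to the barrier. The forecaster inferred a figure for the barrier from these considerations. Turning to the two contacts, the forecaster argued that the quaternary character developing at C8 would keep C8-C4 the longer one. It expected C2-C5 to be the shorter one, since it judged the terminal carbon C5 the more electrophilic end. The forecaster expected the transition state to sit in the middle of the path, with both new bonds partly made.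

Now we go to the calculation and start at the saddle point, which has a single imaginary frequency of 481i cm-1. Along the path from the complex to the product, the path runs in one stage. How long are the two contacts there? The optimised structure has a C8-C4 distance of 2.42 Å at the transition state. The forecast of 2.40 Å for C8-C4 is 0.02 Å shorter than the calculated value and counts as a hit. Across the ring, the calculation finds a C2-C5 distance of 2.09 Å: the forecast of 2.20 Å for C2-C5 is 0.11 Å longer than the calculated value and counts as a hit. For comparison, the product carries a C8-C4 distance of 1.54 Å at the product end of the path and a C2-C5 distance of 1.52 Å.

What do the frontier orbitals of the separate molecules look like? On the ring side we have the HOMO of partner A at -7.3 eV at B3LYP-D3(BJ)/def2-SVP and the LUMO of partner A at -2.5 eV at B3LYP-D3(BJ)/def2-SVP. On the alkyne side we have the HOMO of partner B at -8.5 eV at B3LYP-D3(BJ)/def2-SVP and the LUMO of partner B at -0.1 eV at B3LYP-D3(BJ)/def2-SVP. Pairing each filled level with the empty level across the way, the gap from the HOMO of partner A to the LUMO of partner B at B3LYP-D3(BJ)/def2-SVP, 7.2 eV, is larger than the gap from the HOMO of partner B to the LUMO of partner A at B3LYP-D3(BJ)/def2-SVP, 6.0 eV.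

Energy comes next, and we fix our terms on the board: energies are given in free energy (low modes after Grimme, 1 atm) at ωB97X-D/def2-TZVP//B3LYP-D3(BJ)/def2-SVP in the gas phase, unless something else is named, and a barrier is counted from the complex of the two partners. What does it cost to bring the two molecules into their transition-state shapes, and what do they get back from each other? Setting the two costs side by side, the electronic distortion energy of partner B at B3LYP-D3(BJ)/def2-SVP in the gas phase, 15.2 kcal/mol, is smaller than that of partner A, 19.8 kcal/mol. The two then meet with an electronic interaction energy of -17.7 kcal/mol between the two distorted partners at the transition state at B3LYP-D3(BJ)/def2-SVP in the gas phase. Looking at the whole step, we have a reaction energy in free energy (low modes after Grimme, 1 atm) between the minima at the two ends of the path at ωB97X-D/def2-TZVP//B3LYP-D3(BJ)/def2-SVP in the gas phase that comes to -26.7 kcal/mol.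

Now the climb itself, which we write out one method at a time. With the saddle point and the minima on both sides kept as optimised at B3LYP-D3(BJ)/def2-SVP, the barrier in free energy (low modes after Grimme, 1 atm) above the complex of the two partners in the gas phase comes to 27.6 kcal/mol at B3LYP-D3(BJ)/def2-SVP, 26.4 kcal/mol at B3LYP-D3(BJ)/6-31G(d), 29.6 kcal/mol at B3LYP-D3(BJ)/def2-TZVP, 31.9 kcal/mol at ωB97X-D/6-311+G(d,p) and 32.5 kcal/mol at ωB97X-D/def2-TZVP. The blind forecast of 30.0 kcal/mol for the barrier in free energy (low modes after Grimme, 1 atm) above the complex of the two partners at ωB97X-D/def2-TZVP//B3LYP-D3(BJ)/def2-SVP in the gas phase lies 2.5 kcal/mol under the calculated value.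

That leaves the look of the saddle point, and one more convention goes on the board: charges are IAO charges and bond orders are Wiberg bond orders in the IAO basis, at B3LYP-D3(BJ)/def2-SVP. For the two new links we read a bond order of 0.26 for C8-C4 at the transition state and a bond order of 0.40 for C2-C5. Around the old ring we read a bond order of 1.46 for C9-C1, a bond order of 1.39 for C8-C9 and a bond order of 1.33 for C1-C2. The old alkyne link has a bond order of 2.45 for C4-C5. Set against the whole path, C8-C4 has made 27% of its change in bond order, and C2-C5 has made 40% of its change in bond order. The two forming bonds have made 34% of their change in bond order on average. The calculation assigns a synchronicity of 0.81 at the transition state. The blind forecast that the transition state would be central does not hold: this is an early transition state.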